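`[H]/N=[C:6](/C)[C:2](=C)[CH:7]=[O:1]`

Both reactions share the same skeleton. An imine carbon, C6, bears a methyl group and is bonded to C2. C2 carries a terminal methylene group and the carbonyl carbon C7, whose oxygen is O1. The hydrogen member is `[H]/N=[C:6](/C)[C:2](=C)[CH:7]=[O:1]`, the methyl member `[H]/N=[C:6](/C)[C:2](=C)[C:7](C)=[O:1]`.

What must change between reactant and product? In both, C6-O1 forms and C6-C2 breaks. C2-C7 rises to a double bond, and C7-O1 drops to a single bond. The product is an allene whose oxygen holds the imine carbon, `[H]/N=[C:6](/C)[O:1][CH:7]=[C:2]=C` for the hydrogen member. The reacting atoms C6, C2, C7 and O1 make a ring of four atoms at the saddle point.

Where does the one change sit? It sits on C7, which bears a hydrogen in one member and a methyl group in the other. C7 is a ring atom of the saddle point. It gains and gives up no bonding partner; it is the neighbour of O1, which gains a bond, and of C2, which gives one up.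

How high is the barrier, and what does the group on C7 do to it? On the conventions, what follows is electronic energy at B3LYP-D3/TZVP in the gas phase wherever nothing else is named, with each barrier counted from the reactant as the data set optimised it on its own. The energies are the RGD1 data set's own, at B3LYP-D3/TZVP; the set assigned each saddle point to its reaction with a trained classifier and reports no path followed from any of them at a DFT level; bond orders and charges are ours, at B3LYP-D3(BJ)/def2-SVP on the data set's geometries. The calculation gives a clear reply: going from the hydrogen member to the methyl member lowers the barrier in electronic energy at B3LYP-D3/TZVP in the gas phase (above the reactant as the data set optimised it on its own) by 3.5 kcal/mol, from 70.2 kcal/mol to 66.7 kcal/mol.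

What do the two saddle points look like, bond by bond? A word on the measures comes beforehand: the bond orders are of Wiberg's kind, in the IAO basis and the charges are IAO charges, at B3LYP-D3(BJ)/def2-SVP on the data set's geometries.

O1 is bonded to the varied carbon. How much of its change has the new bond from O1 made? The calculation finds that the share of its change in bond order that C6-O1 has made at the transition state of the methyl member, 51%, is larger than that at the transition state of the hydrogen member, 43%.

C2 is the other neighbour of C7. How much of its change has the breaking bond at C2 made? Here the calculation finds that the share of its change in bond order that C6-C2 has made at the transition state of the hydrogen member, 65%, and the share of its change in bond order that C2-C6 has made at the transition state of the methyl member, 62%, are about the same.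

Where along the step does each saddle point stand? By the calculation, the transition state is central in both members.

What charge sits on the migrating carbon? The calculation finds that the charge on C6 at the transition state of the hydrogen member, 0.32 e, and that at the transition state of the methyl member, 0.32 e, are about the same.

And on the two atoms between which C6 is held? For the carbon, the charge on C2 at the transition state of the hydrogen member, -0.19 e, and that at the transition state of the methyl member, -0.20 e, are about the same. For the oxygen, the charge on O1 at the transition state of the hydrogen member, -0.38 e, and that at the transition state of the methyl member, -0.38 e, are about the same.

What does the product side cost in each member? The calculation finds that the reaction energy in electronic energy at B3LYP-D3/TZVP in the gas phase (between the molecules of the two sides, each as the data set optimised it on its own) for the hydrogen member, 22.3 kcal/mol, is lower than that for the methyl member, 23.7 kcal/mol.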